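Fork: both paths leave from the same molecule, `C[C@H]1C(=O)C=C1c1ccc(Cl)cc1`. The labelled drawing of the E-alkene path is `C[C@H:5]1[C:4](=O)[CH:7]=[C:9]1c1ccc(Cl)cc1>>C/[CH:5]=[C:9](/c1ccc(Cl)cc1)[CH:7]=[C:4]=O`, and the Z-alkene path is drawn as `C[C@H:5]1[C:4](=O)[CH:7]=[C:9]1c1ccc(Cl)cc1>>C/[CH:5]=[C:9](\c1ccc(Cl)cc1)[CH:7]=[C:4]=O`.

Reading the labels: the ring has four atoms, C4, C5, C9 and C7. C4 carries the carbonyl oxygen. C5 is the stereocentre, with a methyl group and a hydrogen. C9 carries the chlorophenyl ring. C7 carries a hydrogen and is double-bonded to C9.

Opening the ring comes down to one event: C4-C5 breaks. The drawing then rearranges around that break. C9-C5 rises to a double bond, C7-C9 drops to a single bond and C4-C7 rises to a double bond. C4 ends up at the tip of an open chain, joined to C7 on one side and to the oxygen on the other, a ketene end. Both paths share these changes.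

What differs is the name of the new alkene. In `C/[CH:5]=[C:9](\[CH:7]=[C:4]=O)c1ccc(Cl)cc1`, the E-alkene, the methyl group on C5 and the chlorophenyl ring on C9 stand on opposite sides of the C9-C5 double bond. In `C/C=C(/C=C=O)c1ccc(Cl)cc1`, the Z-alkene, they stand on the same side. One reactant, one broken bond, two products.

Open questions for later me: where on the path does each saddle point stand, how far has C4-C5 come there, how high is each barrier, and how do the two products compare with the reactant?

Convention for bonds before going on: bond orders are Wiberg bond orders in the IAO basis, at B3LYP-D3(BJ)/def2-SVP.

Start at the saddle points, the E-alkene path and the Z-alkene path side by side. Where do they sit between reactant and product? The transition state is central in both paths. Now the breaking bond, the one both drawings name: how stretched is C4-C5 there, and how much of its bond-order change is done? The two paths are about the same in the C4-C5 distance and the share of its change in bond order that C4-C5 has made, all at the transition state.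

Energies next, with the convention fixed once: the level here is ωB97M-V/def2-TZVP//B3LYP-D3(BJ)/def2-SVP in the gas phase and the kind of energy electronic energy, save where another is named; a barrier is measured from the reactant at its lowest located minimum. How high does each path go? From the Z-alkene path to the E-alkene path the barrier in electronic energy above the reactant at its lowest located minimum at ωB97M-V/def2-TZVP//B3LYP-D3(BJ)/def2-SVP in the gas phase goes up by 3.4 kcal/mol, from 27.9 kcal/mol to 31.3 kcal/mol. As the verdict on the two computed paths, the Z-alkene path is favoured over the E-alkene path, of the paths computed.

Do the two product ends differ as well? The reaction energy in electronic energy between the reactant and the product, each at its lowest located minimum at ωB97M-V/def2-TZVP//B3LYP-D3(BJ)/def2-SVP in the gas phase on the Z-alkene path, 1.8 kcal/mol, and that on the E-alkene path, 1.5 kcal/mol, are about the same.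

One last look, at the geometry's own level, to set beside the numbers so far: the barrier in electronic energy above the reactant at its lowest located minimum at B3LYP-D3(BJ)/def2-SVP in the gas phase on the Z-alkene path, 25.1 kcal/mol, is lower than that on the E-alkene path, 28.4 kcal/mol.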